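What sits on the reacting atoms? The structures come first: `CO[C:3]([CH:8]=[CH2:6])=[CH2:9].C[C:1](C=O)=[CH2:2]>>CO[C:3]1=[CH:8][CH2:6][C@:1](C)(C=O)[CH2:2][CH2:9]1`. In `[CH2:6]=[CH:8][C:3](=[CH2:9])OC`, C3 carries a methoxy group and stands between C8 and C9, while C6 and C9 are methylene ends. In `[CH2:2]=[C:1](C)C=O`, C1 carries a methyl group and a formyl group, and C2 is a methylene end. As drawn, from left to right, this step is a Diels-Alder reaction. The new bonds are C6-C1 and C9-C2, and the product as drawn holds a ring of six atoms. C8-C3 rises to a double bond, while C6-C8, C3-C9 and C1-C2 each drop to a single bond. The transition state in question is exo, with the formyl group s-cis to the C1-C2 double bond, and its reacting atoms form a ring of six.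

What should such a step cost? The forecaster reasoned that the methoxy group on C3 and the aldehyde on the dienophile should bring the barrier below that of an unsubstituted diene with a bare enal. The forecaster expected the new fully substituted centre at C1 to push the barrier up somewhat. It expected the exo arrangement and the s-cis form to add a small cost as well. The forecaster reasoned that trading two pi bonds for two sigma bonds should be exothermic, and that the new quaternary centre and the supposedly lost conjugation of the methoxy group should temper this slightly, but it was mistaken about that group, which stays conjugated in the product as part of an enol ether.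

What must be pinned down before a number can mean anything? Here the level is ωB97M-V/def2-TZVP//B3LYP-D3(BJ)/def2-SVP in the gas phase, energies are told in electronic energy and a barrier is measured from the separated molecules, save where something else is named. The calculation finds a barrier of 20.9 kcal/mol at ωB97M-V/def2-TZVP//B3LYP-D3(BJ)/def2-SVP in the gas phase, in electronic energy, above the separated molecules. The blind forecast of 17.5 kcal/mol for the barrier in electronic energy above the separated molecules at ωB97M-V/def2-TZVP//B3LYP-D3(BJ)/def2-SVP in the gas phase was 3.4 kcal/mol too low.

Is a bare electronic energy all that has to be known? Once zero-point energy enters, the step shows a barrier of 22.5 kcal/mol at ωB97M-V/def2-TZVP//B3LYP-D3(BJ)/def2-SVP in the gas phase, in electronic energy with zero-point energy, above the separated molecules. The enthalpy of activation is the heat content of the saddle point minus that of the starting molecules, with zero-point and thermal motion counted in. In enthalpy the step stands at a barrier of 21.8 kcal/mol at ωB97M-V/def2-TZVP//B3LYP-D3(BJ)/def2-SVP in the gas phase, in enthalpy, above the separated molecules. What about free energy? The harmonic treatment puts the step at a barrier of 35.3 kcal/mol at ωB97M-V/def2-TZVP//B3LYP-D3(BJ)/def2-SVP in the gas phase, in free energy (harmonic, 1 atm), above the separated molecules. Handling the low modes after Grimme yields a barrier of 35.9 kcal/mol at ωB97M-V/def2-TZVP//B3LYP-D3(BJ)/def2-SVP in the gas phase, in free energy (low modes after Grimme, 1 atm), above the separated molecules. Does the standard state matter? For the other standard state, the two treatments show a barrier of 33.4 kcal/mol at ωB97M-V/def2-TZVP//B3LYP-D3(BJ)/def2-SVP in the gas phase, in free energy (harmonic, 1 M), above the separated molecules and a barrier of 34.1 kcal/mol at ωB97M-V/def2-TZVP//B3LYP-D3(BJ)/def2-SVP in the gas phase, in free energy (low modes after Grimme, 1 M), above the separated molecules.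

From where is all of this counted? The two partners also form a complex, and a count can start there. From that complex the step shows a barrier of 20.7 kcal/mol at ωB97M-V/def2-TZVP//B3LYP-D3(BJ)/def2-SVP in the gas phase, in electronic energy, above the complex of the two partners. The same complex as zero, in free energy, brings a barrier of 23.3 kcal/mol at ωB97M-V/def2-TZVP//B3LYP-D3(BJ)/def2-SVP in the gas phase, in free energy (low modes after Grimme, 1 atm), above the complex of the two partners.

Where does the step lead?
The path has a reaction energy of -30.6 kcal/mol at B3LYP-D3(BJ)/def2-SVP in the gas phase, in electronic energy, between the minima at the two ends of the path. The step shows a reaction energy of -33.6 kcal/mol at ωB97M-V/def2-TZVP//B3LYP-D3(BJ)/def2-SVP in the gas phase, in electronic energy, between the minima at the two ends of the path. The reaction has a reaction energy of -43.2 kcal/mol at ωB97M-V/def2-TZVP//B3LYP-D3(BJ)/def2-SVP in the gas phase, in electronic energy, between the separate, relaxed molecules of the two sides. The blind forecast of -40.0 kcal/mol for the reaction energy in electronic energy between the separate, relaxed molecules of the two sides at ωB97M-V/def2-TZVP//B3LYP-D3(BJ)/def2-SVP in the gas phase was 3.2 kcal/mol too high.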